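A: The forecaster saw the structures of reactant and product, the bonds that change, the level, the medium and the question. It saw no number of the calculation: no barrier, no length, no bond order. The drawn step is `C[C@@:5]1([C:6](=O)c2ccco2)[CH:8]=[CH:2][CH:9]=[CH:7]1>>C[C:5]1=[CH:7][CH:9]=[CH:2][C@H:8]1[C:6](=O)c1ccco1`.

B: Read the left side for me. What stands on the ring?

A: The ring has five carbons. C5 has four carbon neighbours: the methyl carbon, the carbonyl carbon C6, and the ring carbons C7 and C8. C6 also carries a furan ring. C8 bears a hydrogen and is doubly bonded to C2, and C9 is doubly bonded to C7.

B: And the right side?

A: C6 now stands on C8, which has kept its hydrogen. C5 still carries the methyl group and has become a double-bond carbon, joined that way to C7. As drawn, C6-C5 breaks and C6-C8 forms. C5-C7 rises to a double bond and C2-C9 rises to a double bond, while C8-C2 drops to a single bond and C9-C7 drops to a single bond.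

As drawn, from left to right, this step is a [1,5]-sigmatropic shift of an acyl group around a cyclopentadiene ring.

B: What did the forecaster make of the height of the climb?

A: The forecaster reasoned that an acyl group would migrate more easily than an alkyl group on such a ring. It argued that the carbonyl pi system could take up electron density from the diene in the bridged transition state. The furan ring should lower the barrier a little further. It expected a barrier beneath what a methyl shift would need.

B: And the look of the saddle point?

A: The forecaster pictured C6 bridging C5 and C8 nearly symmetrically with both partial bonds stretched. It expected C6-C5 to be a little shorter than C6-C8 because the quaternary carbon should hold on slightly longer. The forecaster reasoned that losing the quaternary centre should make the product slightly more stable than the reactant, so the transition state should lie near the middle of the path.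

B: Then to the calculation. Start with the bond that breaks.

A: The path opens with a C6-C5 distance of 1.55 Å at the reactant end of the path. The optimised saddle point has a C6-C5 distance of 1.89 Å at the transition state; the forecast of 2.05 Å for C6-C5 came out 0.16 Å too long.

B: Now the bond that forms.

A: The path closes with a C6-C8 distance of 1.53 Å at the product end of the path. The saddle point has a C6-C8 distance of 1.86 Å at the transition state. The forecast of 2.12 Å for C6-C8 came out 0.26 Å too long.

B: Set the two side by side.

A: C6-C8 at the transition state, 1.86 Å, and C6-C5, 1.89 Å, are about the same.

B: How far has each bond come at that point?

A: Charges are IAO charges and bond orders are Wiberg bond orders in the IAO basis, at B3LYP-D3(BJ)/def2-SVP. The saddle point carries C6-C5 with a bond order of 0.45 at the transition state and C6-C8 with a bond order of 0.47. C6-C5 stands at 52% of its change in bond order, and C6-C8 stands at 49% of its change in bond order. The two forming and breaking bonds have made 50% of their change in bond order on average, with a synchronicity of 0.97 at the transition state. The blind forecast that the transition state would be central holds: the saddle point is central.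

B: What do the ring bonds look like there?

A: The ring shows C5-C7 with a bond order of 1.30 at the transition state and C2-C9 with a bond order of 1.44. Beside them stand C8-C2 with a bond order of 1.32 and C9-C7 with a bond order of 1.44.

B: Does the path hold any intermediate stop?

A: The path runs in one stage, and along the path C6-C5 and C6-C8 change together.

B: Now the energies. What are they counted from?

A: Barriers are counted from the reactant at its lowest located minimum; unless something else is named they are given in electronic energy, in the gas phase, at ωB97M-V/def2-TZVP//B3LYP-D3(BJ)/def2-SVP. The step comes with a -3.9 kcal/mol reaction energy in electronic energy between the separate, relaxed molecules of the two sides at ωB97M-V/def2-TZVP//B3LYP-D3(BJ)/def2-SVP in the gas phase.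

B: What does a continuum medium do to the climb?

A: Going from the gas phase to the SMD (solvation model based on density) continuum model of toluene at B3LYP-D3(BJ)/def2-SVP, in electronic energy, moves the barrier, counted from the reactant at its lowest located minimum, by 0.1 kcal/mol, which counts as about the same. Going from the gas phase to the SMD (solvation model based on density) continuum model of acetonitrile at B3LYP-D3(BJ)/def2-SVP, in electronic energy, moves the barrier, counted from the reactant at its lowest located minimum, by 0.5 kcal/mol, which counts as about the same.

B: And the height itself, across the functionals?

A: The barrier in electronic energy above the reactant at its lowest located minimum in the gas phase, always with the saddle point and the minima on both sides as optimised at B3LYP-D3(BJ)/def2-SVP, comes to 24.2 kcal/mol at B3LYP-D3(BJ)/def2-SVP, 24.1 kcal/mol at B3LYP-D3(BJ)/6-31G(d), 24.8 kcal/mol at M06-2X/def2-TZVP, 22.3 kcal/mol at PBE0-D3(BJ)/def2-TZVP and 26.7 kcal/mol at ωB97M-V/def2-TZVP. The blind forecast of 21.0 kcal/mol for the barrier in electronic energy above the reactant at its lowest located minimum at ωB97M-V/def2-TZVP//B3LYP-D3(BJ)/def2-SVP in the gas phase came out 5.7 kcal/mol too low.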